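What did the forecaster have in front of it, and what was withheld? It had the drawn structures, the list of bonds that change, and the method to be used. It had no length, no bond order and no energy from the calculation.

The structures themselves say this much: partner A is `C[C:2]#[N+:9][O-:5]`, which bears C2, O5 and N9, and partner B is `C[N:8](C)/[CH:7]=[CH:6]/C=O`, which bears C6, C7 and N8. The whole step is `C[C:2]#[N+:9][O-:5].C[N:8](C)/[CH:7]=[CH:6]/C=O>>C[C:2]1=[N:9][O:5][C@@H:6](C=O)[C@@H:7]1[N:8](C)C`. Two new bonds close a five-membered ring in the product: C2-C7 forms and O5-C6 forms. C7 bears the dimethylamino group through N8, and C6 bears the aldehyde group.

From that, the forecaster reasoned that the amino group would push electron density through the double bond while the aldehyde would pull it away. It reasoned that this polarisation would keep the two new bonds from forming evenly. The forecaster mistook C7 for the nucleophilic carbon, which in this alkene is C6, and expected C7 to reach toward C2, so that this contact should be the closer of the two at the saddle point. O5 and C6 were thought to be poor partners for one another at that stage, and their contact was expected to stay much wider. From the same mistake, the forecaster took the polarity of the pair to be matched, when in this orientation it is mismatched, and argued that the supposed match should ease the climb, though it expected some cost from bending the linear dipole and from lost conjugation in the enamine. The forecaster concluded that the saddle point should lie on the early side, since one bond would be only partly made and the other scarcely started.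

What has to be known to test this? The geometry of the saddle point comes up for inspection at once. On the carbon-carbon contact, the optimised structure has a C2-C7 distance of 2.01 Å at the transition state, against a C2-C7 distance of 1.52 Å at the product end of the path. The blind forecast of 2.10 Å for C2-C7 at the transition state came out 0.09 Å too long, which counts as a hit. How wide is the other contact? The same structure shows an O5-C6 distance of 2.32 Å, to be set beside an O5-C6 distance of 1.43 Å at the product end of the path. For this second distance, the blind forecast of 2.70 Å for O5-C6 at the transition state came out 0.38 Å too long.

Distances alone do not tell how much bonding is there, and a convention is needed: bond orders are Wiberg bond orders in the IAO basis and charges are IAO charges, at B3LYP-D3(BJ)/def2-SVP. With that settled, the bond order of O5-C6 at the transition state, 0.22, is smaller than that of C2-C7, 0.41. How much of each bond's change is that? C2-C7 stands at 43% of its change in bond order at the transition state, and O5-C6 stands at 23% of its change in bond order. For the step as a whole the analysis yields a synchronicity of 0.71 at the transition state. Next, on average the two forming bonds stand at 33% of their change in bond order at the transition state. Where on the path does the saddle point then lie? The blind forecast that the transition state would be early holds: the transition state is early.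

What does it cost to bring each molecule into its shape at the saddle point? An energy needs its convention before it is quoted: unless something else is named, an energy here is a free energy (harmonic, 1 atm) at ωB97M-V/def2-TZVP on geometries from B3LYP-D3(BJ)/def2-SVP in the gas phase, and a barrier is counted from the complex of the two partners. Between the two molecules, the electronic distortion energy of partner A at B3LYP-D3(BJ)/def2-SVP in the gas phase, 24.8 kcal/mol, is larger than that of partner B, 10.8 kcal/mol. Against these costs stands an electronic interaction energy of -19.3 kcal/mol between the two distorted partners at the transition state at B3LYP-D3(BJ)/def2-SVP in the gas phase. The result is a barrier of 16.2 kcal/mol in electronic energy above the separated molecules at B3LYP-D3(BJ)/def2-SVP in the gas phase.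

What lies at the end of the path? The calculation finds a reaction energy of -21.3 kcal/mol in free energy (harmonic, 1 atm) between the minima at the two ends of the path at ωB97M-V/def2-TZVP//B3LYP-D3(BJ)/def2-SVP in the gas phase. And how high is the climb in the terms the forecast was asked for? The computed profile has a barrier of 31.5 kcal/mol in free energy (harmonic, 1 atm) above the complex of the two partners at ωB97M-V/def2-TZVP//B3LYP-D3(BJ)/def2-SVP in the gas phase. On that height, the blind forecast of 13.0 kcal/mol for the barrier in free energy (harmonic, 1 atm) above the complex of the two partners at ωB97M-V/def2-TZVP//B3LYP-D3(BJ)/def2-SVP in the gas phase came out 18.5 kcal/mol too low.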